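The bonds to be made in `Cl[C:2]#[N+:5][O-:6].C[N:1]=[CH2:3]>>C[N:1]1[C:2](Cl)=[N:5][O:6][CH2:3]1` are C2-N1 and O6-C3, and the drawing makes both in the same step. As drawn, from left to right, this step is a 1,3-dipolar cycloaddition of a nitrile oxide to an imine. In `[O-:6][N+:5]#[C:2]Cl`, C2 carries the chlorine and is triple-bonded to N5, which bears the positive formal charge, while O6 bears the negative one. In `[CH2:3]=[N:1]C`, N1 carries the methyl group and is double-bonded to C3, a methylene end. As drawn, `C[N:1]1[CH2:3][O:6][N:5]=[C:2]1Cl` joins N1, C2, N5, O6 and C3 in one ring and has no formal charges. C2-N5 is drawn double there, and N1-C3 drops to a single bond.

The saddle point of this step and the minima on both sides were optimised at B3LYP-D3(BJ)/def2-SVP in the gas phase. At that saddle point the reacting atoms form a ring of five atoms. Every other level discussed here is a single point on those geometries. This discussion stays with one saddle point and the structures on either side of it. How high does the barrier come out at the level that found the geometry? What does each of the other levels give for it? And by how much does each of them differ from the geometry's own level?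

Energies are given in electronic energy at B3LYP-D3(BJ)/def2-SVP in the gas phase and a barrier is counted from the separated molecules, unless something else is named. The step has a 3.5 kcal/mol barrier above the separated molecules, in electronic energy at B3LYP-D3(BJ)/def2-SVP in the gas phase. What is left when the dispersion term is taken out of that level? That single point gives an 8.8 kcal/mol barrier above the separated molecules, in electronic energy at B3LYP/def2-SVP//B3LYP-D3(BJ)/def2-SVP in the gas phase. The remaining two levels each bring a new functional and a new basis set. One of them gives a 7.2 kcal/mol barrier above the separated molecules, in electronic energy at ωB97X-D/6-311+G(d,p)//B3LYP-D3(BJ)/def2-SVP in the gas phase. The other gives a 7.9 kcal/mol barrier above the separated molecules, in electronic energy at ωB97M-V/def2-TZVP//B3LYP-D3(BJ)/def2-SVP in the gas phase.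

Now the other end of the path, the ring product against the two starting molecules. The geometry's own level has a -50.2 kcal/mol reaction energy between the separate, relaxed molecules of the two sides, in electronic energy at B3LYP-D3(BJ)/def2-SVP in the gas phase. The single point with the dispersion term taken out gives a -45.1 kcal/mol reaction energy between the separate, relaxed molecules of the two sides, in electronic energy at B3LYP/def2-SVP//B3LYP-D3(BJ)/def2-SVP in the gas phase. The next single point gives a -53.7 kcal/mol reaction energy between the separate, relaxed molecules of the two sides, in electronic energy at ωB97X-D/6-311+G(d,p)//B3LYP-D3(BJ)/def2-SVP in the gas phase. The last one gives a -55.8 kcal/mol reaction energy between the separate, relaxed molecules of the two sides, in electronic energy at ωB97M-V/def2-TZVP//B3LYP-D3(BJ)/def2-SVP in the gas phase.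

The shifts in the barrier remain, taken against the geometry's own level and in the same sequence. For the dispersion term, at B3LYP-D3(BJ)/def2-SVP, in electronic energy, the D3(BJ) dispersion term lowers the barrier, counted from the separated molecules, by 5.3 kcal/mol. For the first of the remaining two levels, in electronic energy in the gas phase, the change from B3LYP-D3(BJ)/def2-SVP to ωB97X-D/6-311+G(d,p)//B3LYP-D3(BJ)/def2-SVP raises the barrier, counted from the separated molecules, by 3.7 kcal/mol. For the second, in electronic energy in the gas phase, the change from B3LYP-D3(BJ)/def2-SVP to ωB97M-V/def2-TZVP//B3LYP-D3(BJ)/def2-SVP raises the barrier, counted from the separated molecules, by 4.4 kcal/mol.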